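A: The bonds to settle come straight from `O=[N+]([O-])/[CH:8]=[CH:4]/[CH:11]=[CH:2]\[CH:5]=[CH:3]/[CH:1]=[CH2:6]>>O=[N+]([O-])[C@H:8]1[CH2:6]\[CH:1]=[CH:3]/[CH:5]=[CH:2]\[CH:11]=[CH:4]/1`: C6-C8 forms between the two ends of the chain, and nothing breaks outright as drawn.

B: And the rest of the chain?

A: C6-C1, C3-C5, C2-C11 and C4-C8 each drop to a single bond. C1-C3, C5-C2 and C11-C4 each rise to a double bond.

B: What does the closed structure look like?

A: A ring of eight carbons, with the nitro group on C8 and a methylene at C6.

B: Name the step, and say what belongs beside its numbers.

A: As drawn, from left to right, this step is an 8 pi electrocyclic ring closure of an octatetraene. The barrier is counted from the lowest conformer of the tetraene; the reactant end of the computed path is a coiled form of the chain that lies above that conformer, so a height counted from that end is smaller and is not the barrier of the reaction.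

B: Where do the geometries come from?

A: The saddle point and the minima on both sides were optimised at B3LYP-D3(BJ)/def2-SVP. Every other level here is a single point on those geometries.

B: Then what is open: what does each other level do to the barrier, how high does the barrier stand at each, and what is the reaction energy?

A: The convention comes first: unless something else is named, an energy here is an electronic energy at B3LYP-D3(BJ)/def2-SVP in the gas phase and a barrier is counted from the reactant at its lowest located minimum.

B: Now the shifts, before any barrier. What does the dispersion term do?

A: In the calculation, at B3LYP-D3(BJ)/def2-SVP, in electronic energy, the D3(BJ) dispersion term lowers the barrier, counted from the reactant at its lowest located minimum, by 4.7 kcal/mol.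

B: Next, B3LYP/6-31G(d)?

A: For that single point, set against B3LYP-D3(BJ)/def2-SVP, B3LYP/6-31G(d)//B3LYP-D3(BJ)/def2-SVP raises the barrier, counted from the reactant at its lowest located minimum, by 4.3 kcal/mol; both barriers are in electronic energy in the gas phase.

B: And ωB97M-V/def2-TZVP, with its different functional and basis set?

A: A single point stands behind this one too: set against B3LYP-D3(BJ)/def2-SVP, ωB97M-V/def2-TZVP//B3LYP-D3(BJ)/def2-SVP raises the barrier, counted from the reactant at its lowest located minimum, by 3.6 kcal/mol; both barriers are in electronic energy in the gas phase.

B: Now the barriers themselves, in that order, from the geometry's own level.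

A: The calculation starts from a barrier that comes to 12.2 kcal/mol in electronic energy above the reactant at its lowest located minimum at B3LYP-D3(BJ)/def2-SVP in the gas phase. Next stands a barrier that comes to 16.9 kcal/mol in electronic energy above the reactant at its lowest located minimum at B3LYP/def2-SVP//B3LYP-D3(BJ)/def2-SVP in the gas phase. After it comes a barrier that comes to 16.5 kcal/mol in electronic energy above the reactant at its lowest located minimum at B3LYP/6-31G(d)//B3LYP-D3(BJ)/def2-SVP in the gas phase. The series ends with a barrier that comes to 15.8 kcal/mol in electronic energy above the reactant at its lowest located minimum at ωB97M-V/def2-TZVP//B3LYP-D3(BJ)/def2-SVP in the gas phase.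

B: And the reaction energies, in the same order?

A: For the step as drawn, the calculation has a reaction energy that comes to -9.9 kcal/mol in electronic energy between the reactant and the product, each at its lowest located minimum at B3LYP-D3(BJ)/def2-SVP in the gas phase. Then comes a reaction energy that comes to -5.2 kcal/mol in electronic energy between the reactant and the product, each at its lowest located minimum at B3LYP/def2-SVP//B3LYP-D3(BJ)/def2-SVP in the gas phase. Next stands a reaction energy that comes to -4.3 kcal/mol in electronic energy between the reactant and the product, each at its lowest located minimum at B3LYP/6-31G(d)//B3LYP-D3(BJ)/def2-SVP in the gas phase. The series ends with a reaction energy that comes to -14.4 kcal/mol in electronic energy between the reactant and the product, each at its lowest located minimum at ωB97M-V/def2-TZVP//B3LYP-D3(BJ)/def2-SVP in the gas phase.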